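Here is the step on the board, and I want you to read it with me: `[CH:4]#[N+:1][NH-:3].CN(c1ccccc1)[C:9]#[N:5]>>CN(c1ccccc1)[c:9]1[nH:3][n:1][cH:4][n:5]1`. Two bonds have to be made, C4-N5 and N3-C9, and as drawn none has to be broken outright. What do you have on the left? `[CH:4]#[N+:1][NH-:3]` is a chain of three heavy atoms, C4, N1 and N3, with a triple bond between C4 and N1, a formal plus charge on N1 and a formal minus charge on N3. Its partner, `CN([C:9]#[N:5])c1ccccc1`, carries a cyano group, C9 triple-bonded to N5, on a nitrogen that also holds a methyl group and a phenyl ring. And on the right? `CN(c1ccccc1)[c:9]1[n:5][cH:4][n:1][nH:3]1` has a new ring of five atoms, running N3, N1, C4, N5, C9 and back to N3. Which ends meet? Read the labels: C4 goes to N5, and N3 goes to C9. N3 keeps its hydrogen, C4 keeps its hydrogen, and C9 keeps the nitrogen with the methyl group and the phenyl ring. C4-N1 and N5-C9 are triple bonds on the left and bonds of the ring on the right.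

As drawn, from left to right, this step is a 1,3-dipolar cycloaddition of a nitrile imine to a nitrile.

Now you are ready to walk along the path. Throughout, energies are given in electronic energy at B3LYP-D3(BJ)/def2-SVP in the gas phase, unless something else is named, and a barrier is counted from the complex of the two partners. Likewise, by bond order is meant the Wiberg bond order in the IAO basis, by charge the IAO charge. Put your eyes on C4-N5 and N3-C9: 1% into the stretch of the path in which the bonds change, the electronic energy at B3LYP-D3(BJ)/def2-SVP in the gas phase stands at 10.4 kcal/mol above the complex of the two partners; C4-N5 is 2.37 Å long (bond order 0.09), N3-C9 is 2.68 Å long (0.05).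

Where does the transition state lie? The transition state comes at 24% of the stretch of the path in which the bonds change. And how much of the bond change has happened there? The two forming bonds have made 18% of their change in bond order at the transition state, on average: by that measure (under 40% early, over 60% late) it is early; where it lies on the way, in per cent of the stretch, is another measure. How high is that saddle point? The climb comes out as a 14.9 kcal/mol barrier in electronic energy above the complex of the two partners at B3LYP-D3(BJ)/def2-SVP in the gas phase. Beside it stands a 16.0 kcal/mol barrier in electronic energy above the complex of the two partners at ωB97M-V/def2-TZVP//B3LYP-D3(BJ)/def2-SVP in the gas phase.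

Do the two new bonds change together or one after the other? Along the path C4-N5 changes before N3-C9. At what point of the stretch is each of them half changed? C4-N5 is half changed at 41% of the stretch of the path in which the bonds change, and N3-C9 is half changed at 68% of that stretch.

Now look once again at C4-N5 and N3-C9: 99% into the stretch of the path in which the bonds change, the electronic energy at B3LYP-D3(BJ)/def2-SVP in the gas phase stands at 63.3 kcal/mol below the complex of the two partners; C4-N5 is 1.38 Å long (bond order 1.27), N3-C9 is 1.49 Å long (1.12). At 99% of that stretch the path is not yet at its end: the energy there lies 13.7 kcal/mol above the minimum at the product end of the path. The calculation gives a reaction energy of -77.0 kcal/mol in electronic energy between the minima at the two ends of the path at B3LYP-D3(BJ)/def2-SVP in the gas phase.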